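Start with what the drawing gives you: `C/[C:2]([CH3:4])=[S+:1]/[C-:9](C1CC1)C1CC1>>C[C:2](=[CH2:4])[S:1][CH:9](C1CC1)C1CC1`. What sits on the reacting atoms? C9 carries two cyclopropyl groups and the formal negative charge, and it is bonded to S1, which carries the formal positive charge. S1 is also double-bonded to C2, and C2 bears two methyl groups. One of these is C4, and H4 is one of its hydrogens. What must change? H4-C9 forms, H4-C4 breaks, C4-C2 rises to a double bond, and C2-S1 drops to a single bond. The step drawn here, read from left to right, is a 1,4-shift of a hydrogen in a thiocarbonyl ylide, from an alkyl group on one ylide carbon to the other ylide carbon, giving a vinyl sulfide. This is one of two possible 1,4-hydrogen shifts of this thiocarbonyl ylide, and the other was not computed.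

Now you need a number, and a number needs a level. The saddle point and the minima on both sides were optimised at B3LYP-D3(BJ)/def2-SVP in the gas phase, and every other level you meet in this case is a single point on those structures. Energies are given in electronic energy at B3LYP-D3(BJ)/def2-SVP in the gas phase, unless something else is named, and a barrier is counted from the reactant at its lowest located minimum.

How high is the barrier at the level of the geometry? The calculation finds a barrier of 17.0 kcal/mol in electronic energy above the reactant at its lowest located minimum at B3LYP-D3(BJ)/def2-SVP in the gas phase. For the step as a whole, you get a reaction energy of -35.2 kcal/mol in electronic energy between the separate, relaxed molecules of the two sides at B3LYP-D3(BJ)/def2-SVP in the gas phase.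

Three questions are open. What does the barrier come to without the dispersion term? What does it come to with the other basis set? And what with the other functional?

Begin by taking the dispersion term off. What remains is a barrier of 18.2 kcal/mol in electronic energy above the reactant at its lowest located minimum at B3LYP/def2-SVP//B3LYP-D3(BJ)/def2-SVP in the gas phase. Beside it stands a reaction energy of -34.6 kcal/mol in electronic energy between the separate, relaxed molecules of the two sides at B3LYP/def2-SVP//B3LYP-D3(BJ)/def2-SVP in the gas phase. At B3LYP-D3(BJ)/def2-SVP, in electronic energy, the D3(BJ) dispersion term lowers the barrier, counted from the reactant at its lowest located minimum, by 1.2 kcal/mol.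

Now keep the dispersion term and turn to the other basis set. This single point yields a barrier of 20.0 kcal/mol in electronic energy above the reactant at its lowest located minimum at B3LYP-D3(BJ)/def2-TZVP//B3LYP-D3(BJ)/def2-SVP in the gas phase. For the two sides, you have a reaction energy of -32.5 kcal/mol in electronic energy between the separate, relaxed molecules of the two sides at B3LYP-D3(BJ)/def2-TZVP//B3LYP-D3(BJ)/def2-SVP in the gas phase. Set against B3LYP-D3(BJ)/def2-SVP, B3LYP-D3(BJ)/def2-TZVP//B3LYP-D3(BJ)/def2-SVP raises the barrier, counted from the reactant at its lowest located minimum, by 3.0 kcal/mol, both in electronic energy in the gas phase.

One level remains, M06-2X/def2-TZVP. Its single point yields a barrier of 20.5 kcal/mol in electronic energy above the reactant at its lowest located minimum at M06-2X/def2-TZVP//B3LYP-D3(BJ)/def2-SVP in the gas phase. The two sides come out at a reaction energy of -37.3 kcal/mol in electronic energy between the separate, relaxed molecules of the two sides at M06-2X/def2-TZVP//B3LYP-D3(BJ)/def2-SVP in the gas phase. Set against B3LYP-D3(BJ)/def2-SVP, M06-2X/def2-TZVP//B3LYP-D3(BJ)/def2-SVP raises the barrier, counted from the reactant at its lowest located minimum, by 3.5 kcal/mol, both in electronic energy in the gas phase.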